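`CC[S:1][O:7][CH2:8][C:9]#[C:3]C(OC)OC`

An ethyl group sits on sulfur S1, and S1 is bonded to O7. O7 joins S1 to the methylene carbon C8, and C8 stands next to the alkyne carbon C9. The other alkyne carbon, C3, carries a dimethoxymethyl group. The step as drawn is `CC[S:1][O:7][CH2:8][C:9]#[C:3]C(OC)OC>>CC[S@@:1](=[O:7])[C:3](C(OC)OC)=[C:9]=[CH2:8]`.

As drawn, from left to right, this step is a [2,3]-sigmatropic rearrangement of a propargylic sulfenate to an allenyl sulfoxide.

The new bond C3-S1 forms and C8-O7 breaks. In the transition state the reacting atoms form a ring of five atoms.

From the structures one would expect the weak sulfur-oxygen single bond of the sulfenate to give way to a strong sulfinyl group, and that exchange should release energy. The forecaster reasoned that the change from alkyne to allene would cost energy and would eat into that release. The dimethoxymethyl group should make C3 a better acceptor for the sulfur lone pair and should trim the barrier a little.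

The question now is how high the saddle point stands. Here the level is ωB97M-V/def2-TZVP//B3LYP-D3(BJ)/def2-SVP in the gas phase, energies are told in electronic energy and a barrier is measured from the reactant at its lowest located minimum, save where something else is named. The calculation gives a barrier of 17.4 kcal/mol above the reactant at its lowest located minimum, in electronic energy at ωB97M-V/def2-TZVP//B3LYP-D3(BJ)/def2-SVP in the gas phase. The blind forecast of 19.0 kcal/mol for the barrier in electronic energy above the reactant at its lowest located minimum at ωB97M-V/def2-TZVP//B3LYP-D3(BJ)/def2-SVP in the gas phase was 1.6 kcal/mol too high, which counts as a hit.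

That figure is the bare electronic energy, and other kinds of energy can be counted for the same saddle point. Zero-point energy is the energy of vibration that every molecule retains even at absolute zero. It enters in a barrier of 16.4 kcal/mol above the reactant at its lowest located minimum, in electronic energy with zero-point energy at ωB97M-V/def2-TZVP//B3LYP-D3(BJ)/def2-SVP in the gas phase. Enthalpy comes next, with a barrier of 15.8 kcal/mol above the reactant at its lowest located minimum, in enthalpy at ωB97M-V/def2-TZVP//B3LYP-D3(BJ)/def2-SVP in the gas phase. Free energy then brings a barrier of 18.2 kcal/mol above the reactant at its lowest located minimum, in free energy (harmonic, 1 atm) at ωB97M-V/def2-TZVP//B3LYP-D3(BJ)/def2-SVP in the gas phase. Treating the low modes yields a barrier of 17.3 kcal/mol above the reactant at its lowest located minimum, in free energy (low modes after Grimme, 1 atm) at ωB97M-V/def2-TZVP//B3LYP-D3(BJ)/def2-SVP in the gas phase. The standard state is the final term, with a barrier of 18.2 kcal/mol above the reactant at its lowest located minimum, in free energy (harmonic, 1 M) at ωB97M-V/def2-TZVP//B3LYP-D3(BJ)/def2-SVP in the gas phase and a barrier of 17.3 kcal/mol above the reactant at its lowest located minimum, in free energy (low modes after Grimme, 1 M) at ωB97M-V/def2-TZVP//B3LYP-D3(BJ)/def2-SVP in the gas phase.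

The count of the climb also has a second starting point, which yields a barrier of 17.4 kcal/mol above the minimum at the reactant end of the path, in electronic energy at ωB97M-V/def2-TZVP//B3LYP-D3(BJ)/def2-SVP in the gas phase.

The remaining question is where the step leads. The step delivers a reaction energy that comes to -4.3 kcal/mol between the minima at the two ends of the path, in electronic energy at ωB97M-V/def2-TZVP//B3LYP-D3(BJ)/def2-SVP in the gas phase. The calculation records a reaction energy that comes to -4.3 kcal/mol between the reactant and the product, each at its lowest located minimum, in electronic energy at ωB97M-V/def2-TZVP//B3LYP-D3(BJ)/def2-SVP in the gas phase. It also holds a reaction energy that comes to 3.7 kcal/mol between the minima at the two ends of the path, in electronic energy at B3LYP-D3(BJ)/def2-SVP in the gas phase. The blind forecast of -20.0 kcal/mol for the reaction energy in electronic energy between the reactant and the product, each at its lowest located minimum at ωB97M-V/def2-TZVP//B3LYP-D3(BJ)/def2-SVP in the gas phase was 15.7 kcal/mol too low.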